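`COC(=O)[CH-:2][S@+:8](C)[CH2:6][C:7](Br)=[CH2:5]`

One new bond, C5-C2, forms and one bond, C6-S8, breaks in the reaction drawn as `COC(=O)[CH-:2][S@+:8](C)[CH2:6][C:7](Br)=[CH2:5]>>COC(=O)[C@@H:2]([CH2:5][C:7](Br)=[CH2:6])[S:8]C`. The step drawn here, read from left to right, is a [2,3]-sigmatropic rearrangement of an allylic sulfonium or ammonium ylide. The reactant is one molecule that carries two formal charges on neighbouring atoms: C2 has the negative charge and S8 the positive one. C2 also bears one hydrogen and a methyl ester group. S8 holds three carbons: C2, a methyl group and C6, and it is drawn as a stereocentre. C6 is a methylene joined to C7. C7 bears a bromine atom and is drawn with a double bond to C5, a terminal methylene. The chain C6, C7, C5 therefore runs from the sulfur to an open alkene end, and C5 is the atom that gains a bond to the negatively charged C2. Within that chain, C5-C7 drops to a single bond and C7-C6 rises to a double bond. The bromine atom stays on C7. The ester group, the hydrogen on C2 and the methyl group on S8 all keep their places, and S8 stays attached to C2. In the product, C2 bears the hydrogen, the ester group, S8 and the new bond to C5, and it is drawn as a stereocentre. S8 is a neutral sulfur with two carbon neighbours, C2 and the methyl group. C6 is now the terminal methylene, and both formal charges are gone. Electronic energies in the gas phase, barriers from the reactant at its lowest located minimum; both levels on geometries from B3LYP-D3(BJ)/def2-SVP. At B3LYP-D3(BJ)/def2-SVP this step's barrier is 7.5 kcal/mol, at B3LYP-D3(BJ)/def2-TZVP 9.7 kcal/mol: a move by +2.2 kcal/mol. Among the 31 steps of its class computed alike the median move is +1.7 kcal/mol; between -0.1 kcal/mol and +2.3 kcal/mol lie eight of ten: this step lies inside that span. The barrier at B3LYP-D3(BJ)/def2-SVP with the class's median added came within 1.8 kcal/mol of the barrier at B3LYP-D3(BJ)/def2-TZVP in eight of ten or more of these steps: allow for as much on a next step of the class. On this step itself 7.5 kcal/mol with the median added gives 9.2 kcal/mol, 0.5 kcal/mol from the 9.7 kcal/mol at B3LYP-D3(BJ)/def2-TZVP: within that allowance; taken as it is, the barrier at B3LYP-D3(BJ)/def2-SVP misses that at B3LYP-D3(BJ)/def2-TZVP by 2.2 kcal/mol; this step is one of the 31 steps counted.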